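Start with the groups around the reacting atoms in `C1CO[B:9]([CH2:5][C:3]#[CH:2])O1.CC(C)(Cl)[CH:1]=[O:8]>>CC(C)(Cl)[C@@H:1]([CH:2]=[C:3]=[CH2:5])[O:8][B:9]1OCCO1`. Boron B9 sits in a five-membered ring, bonded to its two ring oxygens and to the methylene carbon C5. C5 is joined to the alkyne carbon C3, and C3 is triple-bonded to C2, the terminal carbon, which carries a hydrogen. On the other molecule, C1 is the aldehyde carbon, double-bonded to O8. Its neighbour is a carbon that bears a chlorine and two methyl groups.

Which bonds must change? As drawn, C2-C1 forms, B9-O8 forms and C5-B9 breaks. C3-C5 rises to a double bond, C2-C3 drops to a double bond, and O8-C1 drops to a single bond. As drawn, from left to right, this step is a propargylboration of an aldehyde, in which the far end of the triple bond takes the carbonyl carbon over a ring of six.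

How high is the barrier for this step, and what reaction energy goes with it? The saddle point and the minima on both sides were optimised at B3LYP-D3(BJ)/def2-SVP, and every other level here is a single point on those geometries. For the energies, unless something else is named, barriers are counted from the separated molecules and given in electronic energy, in the gas phase, at B3LYP-D3(BJ)/def2-SVP. The calculation finds a 3.5 kcal/mol barrier at B3LYP-D3(BJ)/def2-SVP in the gas phase, in electronic energy, above the separated molecules. Beside it stands a -48.1 kcal/mol reaction energy at B3LYP-D3(BJ)/def2-SVP in the gas phase, in electronic energy, between the separate, relaxed molecules of the two sides.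

What does PBE0-D3(BJ)/def2-SVP give on the same structures? Its answer is a 1.1 kcal/mol barrier at PBE0-D3(BJ)/def2-SVP//B3LYP-D3(BJ)/def2-SVP in the gas phase, in electronic energy, above the separated molecules. A second count at this level yields an 11.4 kcal/mol barrier at PBE0-D3(BJ)/def2-SVP//B3LYP-D3(BJ)/def2-SVP in the gas phase, in electronic energy, above the complex of the two partners. One caution: in a basis of this size each partner borrows the other's basis functions once the two are close, which lowers the complex and the transition state by a few kcal/mol against the separated molecules (basis-set superposition). For the step as a whole, there is a -50.7 kcal/mol reaction energy at PBE0-D3(BJ)/def2-SVP//B3LYP-D3(BJ)/def2-SVP in the gas phase, in electronic energy, between the separate, relaxed molecules of the two sides. From B3LYP-D3(BJ)/def2-SVP to PBE0-D3(BJ)/def2-SVP//B3LYP-D3(BJ)/def2-SVP the barrier, counted from the separated molecules, falls by 2.4 kcal/mol; both barriers are in electronic energy in the gas phase.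

Does the picture change with the basis set of PBE0-D3(BJ)/def2-TZVP? This single point returns a 6.1 kcal/mol barrier at PBE0-D3(BJ)/def2-TZVP//B3LYP-D3(BJ)/def2-SVP in the gas phase, in electronic energy, above the separated molecules. The step's energy change comes out as a -45.9 kcal/mol reaction energy at PBE0-D3(BJ)/def2-TZVP//B3LYP-D3(BJ)/def2-SVP in the gas phase, in electronic energy, between the separate, relaxed molecules of the two sides. From B3LYP-D3(BJ)/def2-SVP to PBE0-D3(BJ)/def2-TZVP//B3LYP-D3(BJ)/def2-SVP the barrier, counted from the separated molecules, rises by 2.6 kcal/mol; both barriers are in electronic energy in the gas phase.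

Now a different name, M06-2X/6-31G(d): what stands there for the same saddle point? Here the single point delivers a 3.0 kcal/mol barrier at M06-2X/6-31G(d)//B3LYP-D3(BJ)/def2-SVP in the gas phase, in electronic energy, above the separated molecules. The two sides of the step are separated by a -50.5 kcal/mol reaction energy at M06-2X/6-31G(d)//B3LYP-D3(BJ)/def2-SVP in the gas phase, in electronic energy, between the separate, relaxed molecules of the two sides. From B3LYP-D3(BJ)/def2-SVP to M06-2X/6-31G(d)//B3LYP-D3(BJ)/def2-SVP the barrier, counted from the separated molecules, moves by 0.5 kcal/mol: the two values count as about the same; both barriers are in electronic energy in the gas phase.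

One level remains, M06-2X/6-311+G(d,p), and the same two questions apply to it. Its barrier is a 7.8 kcal/mol barrier at M06-2X/6-311+G(d,p)//B3LYP-D3(BJ)/def2-SVP in the gas phase, in electronic energy, above the separated molecules. Across the step, the calculation reports a -45.4 kcal/mol reaction energy at M06-2X/6-311+G(d,p)//B3LYP-D3(BJ)/def2-SVP in the gas phase, in electronic energy, between the separate, relaxed molecules of the two sides. From B3LYP-D3(BJ)/def2-SVP to M06-2X/6-311+G(d,p)//B3LYP-D3(BJ)/def2-SVP the barrier, counted from the separated molecules, rises by 4.3 kcal/mol; both barriers are in electronic energy in the gas phase.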